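A heteroaryl methyl ketone and a ruthenium hydride complex take part in this step: `Cc1nn2c([C:1](C)=[O:2])c(-c3ccc(F)cc3)nc2s1.[RuH:3]<-1<-2<-3<-4<-56(<-[NH:6](CC[O]6)C)<-[cH]6[cH]1[cH]2[cH]5[cH]3[cH]46>>Cc1nn2c([C@H:1](C)[OH:2])c(-c3ccc(F)cc3)nc2s1.[Ru:3]<-1<-2<-3<-4<-56(<-[cH]7[cH]1[cH]5[cH]4[cH]3[cH]72)[N:6](CC[O]6)C`. In the drawing C1-H3 and O2-H6 form, and Ru3-H3 and N6-H6 break. The step is the reduction of a carbonyl group by a ruthenium hydride and the amine bound beside it. In the starting complex Ru3 bears benzene and an amino alkoxide. The metal also carries H3, and N6 carries H6 and a methyl group, while an ethylene link joins N6 to the alkoxide oxygen and closes a five-membered ring on Ru3. On the ketone, C1 carries a methyl group and sits on a fused heteroaromatic ring of two five-membered rings, whose adjacent carbon bears a fluorophenyl group. The product pair is a secondary alcohol, with C1 bearing that methyl group and the fused ring, and a ruthenium amide in which N6 keeps its methyl group and the alkoxide arm. A neural network potential named OrbMol v2 provided energies and structures. At the start and at the end the two molecules form one complex.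

The forecaster was given the structures, the type of step, the method and a remark on the start, but no number. The forecaster reasoned that H3 and H6 would travel together through a six-membered ring, with H3 leading to C1 and H6 following late to O2 along an already strong hydrogen bond from N6. It judged H3 quite hydridic, the alkoxide arm making the metal electron-rich, and it expected the polarised hydrogens of the otherwise idle benzene ring to touch the aromatic ring on C1 weakly and lower the saddle point a little. It reasoned that the fused ring was electron-poor and activated C1 (probably a mistake, as the ring is π-rich where C1 joins it and donates into the carbonyl), that conjugation and the neighbouring fluorophenyl group offset part of this supposed activation, and that a carbonyl twisted out of plane by that group would react more readily. It therefore expected a low barrier from a hydrogen-bonded start. It judged the step slightly uphill, the new carbon-hydrogen and oxygen-hydrogen bonds nearly paying for the lost conjugation and metal hydride, with donation from nitrogen and the alkoxide stabilising the amido metal and the alcohol staying hydrogen-bonded to that nitrogen. For a step near thermoneutral it expected a central to slightly early saddle point, with Ru3-H3 stretched only modestly and C1-H3 still long.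

OrbMol v2 approximates ωB97M-V/def2-TZVPD, and a small network trained at this level on like steps corrected its electronic energies. Zero-point energy is missing from the electronic energies, while a hydrogen moves in this step. Gas-phase electronic energy is meant, measured from the starting minimum. The step crosses a 15.4 kcal/mol barrier. A single arrangement and conformer of the partners was followed, and a lower one is not ruled out. The guess of 8.0 kcal/mol for the barrier turned out 7.4 kcal/mol too low. Counted from the start, the final form is 1.9 kcal/mol higher, which leaves an activation barrier of 13.5 kcal/mol for the way back. The forecast of 3.0 kcal/mol for end minus start was 1.1 kcal/mol too high.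

For the hydride, at the top C1-H3 is 1.24 Å, and the guess for C1-H3 in the transition structure, 1.58 Å, came out 0.34 Å too long. Ru3-H3 is 1.94 Å at the top, and for Ru3-H3 in the transition structure the forecast was 1.71 Å, 0.23 Å too short. For the proton, O2-H6 is 1.49 Å at the top, while N6-H6 is 1.09 Å at the top. At the saddle point the hydride lies nearer to carbon than to the metal but still bridges both, and the proton is on the move. The frame around the two hydrogens comes next. O2-C1 is 1.31 Å at the top, and at the top Ru3-N6 is 2.12 Å. The angle N6-H6-O2 is 168° at the top, and the angle Ru3-H3-C1 measures 147° at the top. The aromatic ring on C1 faces the ring ligand of Ru3, and the opposite arrangement was not computed. Bond lengths at the start and the end are left out, as too few were checked. The path runs through to the alcohol, and it is less sure that no ion pair, with the hydride alone moved, lies on the way behind a saddle point of its own. Only this step of the cycle was computed.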